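Cyclopropyl member: `C/[N:7]=[N+:1](\C)[N-:8]C(=O)C(F)(F)F.C1CC1[CH:2]=[CH2:6]>>C[N:7]1[N:1](C)[N:8](C(=O)C(F)(F)F)[CH2:6][C@@H:2]1C1CC1`. Methoxycarbonyloxy member: `C/[N:7]=[N+:1](\C)[N-:8]C(=O)C(F)(F)F.COC(=O)O[CH:2]=[CH2:6]>>COC(=O)O[C@H:2]1[N:7](C)[N:1](C)[N:8](C(=O)C(F)(F)F)[CH2:6]1`. The pair shown is made of two reactions of a single class: from left to right as drawn, a 1,3-dipolar cycloaddition of an azimine to an alkene each time.

Same in both: the left-hand side holds one azimine, a chain of three nitrogens, N7, N1 and N8. N7 carries a methyl group and is double-bonded to N1; N1 carries a methyl group and a formal plus charge; N8 carries a trifluoroacetyl group and a formal minus charge. Its partner on the left is a monosubstituted alkene, with C6 as the unsubstituted methylene end and C2 as the carbon that holds the substituent. The right-hand side of each reaction is a single neutral molecule with a saturated five-membered ring, running N7, N1, N8, C6, C2 and back to N7. Two new bonds stand there that the left-hand side lacks: N7-C2 forms and N8-C6 forms. N7-N1 drops to a single bond, C2-C6 drops to a single bond, and the formal charges on N1 and N8 are gone. The one group that changes is the substituent on C2. In the cyclopropyl member it is a cyclopropyl ring, joined to C2 through one of its carbons; in the methoxycarbonyloxy member it is a methoxycarbonyloxy group, joined to C2 through an oxygen. On both sides of both reactions that group sits directly on C2, an atom whose bonds change; on the right-hand side, C2 is the ring carbon bonded to N7 and C6.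

For both members the reaction energy is taken between the separate, relaxed molecules of the two sides, right-hand side less left-hand side; reaction energies are ranked with their signs, the more negative being the lower, and not ranked at 1.0 kcal/mol or less apart; the four reaction energies are electronic energies, computed at B3LYP-D3(BJ)/def2-SVP; structures are not part of the comparison: reactants and products are the gas-phase ones in both media. In the gas phase, -42.8 kcal/mol is computed as the reaction energy of the cyclopropyl member, -52.9 kcal/mol as that of the methoxycarbonyloxy member; the two differ by 10.1 kcal/mol, with the methoxycarbonyloxy member the lower. The reaction energies in a conductor-like polarizable continuum model of acetonitrile are -36.2 kcal/mol (the cyclopropyl member) and -45.2 kcal/mol (the methoxycarbonyloxy member), so that the methoxycarbonyloxy member lies 9.0 kcal/mol lower. The methoxycarbonyloxy member's reaction energy less the cyclopropyl member's equals the energy of an exchange on paper, in which the methoxycarbonyloxy member's reaction runs forwards and the cyclopropyl member's backwards. Putting the conductor-like model of acetonitrile in place of the gas phase shifts the cyclopropyl member's reaction energy by +6.6 kcal/mol and the methoxycarbonyloxy member's by +7.7 kcal/mol; that takes the difference from -10.1 kcal/mol to -9.0 kcal/mol: a change of 1.1 kcal/mol. Within the class (289 counted pairs from 214 reactions), the median sizes are 6.1 kcal/mol for the shift of a reaction energy and 1.0 kcal/mol for the change of a difference; in eight pairs out of ten the change stays at 1.7 kcal/mol or less; a lower member is named in the gas phase in 224 pairs; in the conductor-like model of acetonitrile that member stays lower in 193, gives way in 1, and the call is too close in 30; that count includes this pair. If the pair is a new one of this class, the difference in the conductor-like model of acetonitrile can be put equal to the one in the gas phase, a rule that is off by 1.7 kcal/mol or less eight times out of ten; the lower member stays the lower in 193 of 224 pairs that can be ranked; one reaction energy alone shifts by 6.1 kcal/mol in the median, at least double the 1.0 kcal/mol of a difference; the 1.7 kcal/mol reflects how the differences scatter, not how accurate the continuum model is. For this pair the rule is off by 1.1 kcal/mol, a miss within the 1.7 kcal/mol that covers eight pairs in ten; in the gas phase as in the conductor-like model of acetonitrile, the lower reaction energy belongs to the methoxycarbonyloxy member.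

How often such an estimate holds was counted on some computed cases of the class; for further cases it may hold less often.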